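Which bonds change in the step `Fc1ccc(cc1O)C(Nc1ccc(Cl)cc1NC(c1[c:5]c(OC[CH:8]=[CH2:7])c(F)cc1)=O)=O>>c1(c(F)ccc(C(=O)Nc2c(NC(c3[c:5]4[CH2:7][CH:8]COc4c(cc3)F)=O)cc(cc2)Cl)c1)O`, and how high is its barrier?

C5 is a ring carbon that carries no hydrogen and is drawn with an unpaired electron. Its two ring neighbours bear the amide carbonyl group and the oxygen that carries the allyl group. That oxygen links through a methylene group to C8, and C8 is joined by a double bond to the terminal methylene carbon C7. The next ring carbon beyond the oxygen-bearing one bears fluorine. In the product, a new ring runs through C5, C7, C8, the methylene carbon, the oxygen and the oxygen-bearing ring carbon, and C8 carries the unpaired electron. One bond forms, C7-C5, and C7-C8 turns into a single bond. No bond is drawn as broken. The step is a closure of a six-membered ring by an aryl radical on an allyl group.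

How long are C7-C5 and C7-C8 at the saddle? The optimised structure shows C7-C5 measuring 2.26 Å in the transition structure and a C7-C8 distance of 1.35 Å in the transition state. What do these bonds measure on either side of it? The double bond of the allyl group shows C7-C8 measuring 1.33 Å at the reactant end of the path. The closed ring shows C7-C5 measuring 1.51 Å at the path's product end and a C7-C8 distance of 1.49 Å in the path's last minimum.

Now the energies: gas-phase electronic energy is meant, counted from the minimum on the reactant side. Behind both energies and geometries stands a neural network potential named OrbMol v2. How high is the barrier of this closure? The calculation finds a barrier that comes to 6.6 kcal/mol. Where does the step finish in energy? The closure has a reaction energy that comes to -33.2 kcal/mol from the first minimum to the last. A single starting conformer stands behind the barrier. The potential was trained to match ωB97M-V/def2-TZVPD.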